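`[BH3-:7][NH3+:4].COc1cccc(/[CH:6]=[N:9]/C)c1>>[BH2:7][NH2:4].COc1cccc([CH2:6][NH:9]C)c1`

`[BH3-:7][NH3+:4].C/[CH:6]=[N:9]/C>>[BH2:7][NH2:4].C[CH2:6][NH:9]C`

The two reactions shown share their class: either one, taken from left to right as drawn, is a transfer of two hydrogens from an amine borane to an imine.

Single change between the two structures: the group on C6. It is a 3-methoxyphenyl ring in the 3-methoxyphenyl member and a methyl group in the methyl member. Left-hand side, both members: the amine borane, with H7 on boron B7 and H4 on nitrogen N4, beside an imine whose C6 and N9 share a double bond. Right-hand side, both members: a neutral molecule with B7 bonded to N4, now without H7 and H4, beside a secondary amine. New on the right: H4-N9 and H7-C6. Gone from the left: H4-N4 and B7-H7. C6-N9 drops to a single bond. Where the changed group sits: directly on C6, an atom whose bonds change, on both sides. On the left C6 is the imine carbon; on the right it is a methylene carbon bonded to N9. In the 3-methoxyphenyl member, the methoxy group is further off: it stands on the ring, with one ring carbon between its own ring carbon and the ring carbon bonded to C6.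

Only the kind of energy changes; level and medium stay B3LYP-D3(BJ)/def2-SVP and the gas phase; the structures of reactants and products were optimised once, at B3LYP-D3(BJ)/def2-SVP, and their harmonic frequencies come from that level too; a difference of 1.0 kcal/mol or less is too close to call; above that, the lower reaction energy is the more negative or less positive one; a reaction energy is, for both members, the difference between the separate, relaxed molecules of the two sides, left-hand side subtracted from right-hand side; each free energy is that of ideal gases at 1 atm and 298.15 K.

The 3-methoxyphenyl member has a reaction energy of -23.1 kcal/mol in electronic energy, the methyl member one of -26.5 kcal/mol; the two differ by 3.4 kcal/mol, with the methyl member the lower.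

The 3-methoxyphenyl member's reaction energy in free energy amounts to -21.7 kcal/mol, the methyl member's to -24.5 kcal/mol: the methyl member is lower in reaction energy by 2.8 kcal/mol.

The difference, the methyl member's reaction energy less the 3-methoxyphenyl member's, is itself a reaction energy: that of a formal exchange, the methyl member's reaction run forwards and the 3-methoxyphenyl member's run backwards.

The shifts from electronic energy to free energy are +1.4 kcal/mol (the 3-methoxyphenyl member) and +2.0 kcal/mol (the methyl member); the difference between the two changes by 0.6 kcal/mol, from -3.4 kcal/mol to -2.8 kcal/mol.

The count for this class covers 152 pairs built from 126 reactions: a reaction energy shifts by 2.0 kcal/mol in the median, a difference by 0.4 kcal/mol (sizes only); eight in ten differences change by 0.8 kcal/mol at most; of 96 pairs with a lower member in electronic energy, that member is still the lower in free energy in 84, the other one in none, and the call is too close in 12; the pairs counted for the class include this pair.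

Looking ahead to the next pair of this class, the difference in electronic energy is kept as the estimate in free energy, with 0.8 kcal/mol either way covering eight cases out of ten; the lower member stays the lower in 84 of 96 pairs that can be ranked; for a single reaction energy the median shift is 2.0 kcal/mol: at least twice a difference's 0.4 kcal/mol; what is measured is the change of the kind of energy, not the error of the harmonic treatment.

The rule, applied to this pair, misses by 0.6 kcal/mol, within the 0.8 kcal/mol allowed; the ranking is the same both times: the methyl member lies lower in electronic energy and in free energy.

How often such an estimate holds was counted on some computed cases of the class; for further cases it may hold less often.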